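The bonds to make and break stand in the labels of `[H]/N=C\NC[CH2:6][CH:9](O)[OH:4]>>[H]/[O+]=[C-:9]/[OH:4].[H]/N=C\NC[CH3:6]`: C6-H9 forms, C9-H9 breaks and C9-C6 breaks. By its class are meant the steps of two public data sets, computed anew, that share its pattern of bonds formed, broken and changed in order between the same elements.

The reactant `[H]/N=C\NC[CH2:6][CH:9](O)[OH:4]` is a single open chain. At one end sits a formamidine unit: a carbon bearing one hydrogen, doubly bonded to a nitrogen that carries a hydrogen and singly bonded to a second nitrogen that also carries a hydrogen. That second nitrogen holds a methylene group, and this leads on to C6, itself a methylene carbon. C6 is bonded to C9, the carbon at the far end of the chain. C9 bears H9, the hydroxyl oxygen O4 and one further hydroxyl group. Two hydroxyl groups on one carbon make this end the hydrate of an aldehyde.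

The reacting centre is C9 and its neighbour C6. H9 leaves C9 and ends up on C6, the very carbon that is cut away from C9. No bond at either nitrogen changes. At the saddle point, C6, H9 and C9 make up a three-membered ring, and C9-O4 lies outside that ring.

Two molecules come out. In `[H]/N=C\NC[CH3:6]`, C6 is a methyl carbon with the former H9 as its third hydrogen, and the formamidine unit now carries an ethyl group. In `[H]/[O+]=[C-:9]/[OH:4]`, which is dihydroxycarbene, C9 bears the two oxygens and nothing else. It is drawn with a formal negative charge on C9 and a formal positive charge on the unlabelled oxygen, which is doubly bonded to it. O4 keeps its hydrogen, and C9-O4 is drawn as a single bond on both sides of the arrow.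

Barriers from the minimum at the reactant end of the path, in electronic energy, in the gas phase, on geometries optimised at B3LYP-D3(BJ)/def2-SVP. From M06-2X/def2-TZVP to ωB97M-V/def2-TZVP this step's barrier goes from 82.7 kcal/mol to 82.2 kcal/mol: by -0.5 kcal/mol. The class's own record, 223 steps computed alike: a median move of -0.8 kcal/mol, eight of ten from -2.2 kcal/mol to -0.2 kcal/mol: this step lies inside that span. A next step of this class computed alike: its barrier at M06-2X/def2-TZVP plus the class's median, give or take 1.4 kcal/mol, is what to expect at ωB97M-V/def2-TZVP: it held in eight of ten or more of these steps. For this step the sum is 81.9 kcal/mol and the barrier at ωB97M-V/def2-TZVP 82.2 kcal/mol: 0.3 kcal/mol apart, within the allowance; taken as it is, the barrier at M06-2X/def2-TZVP misses that at ωB97M-V/def2-TZVP by 0.5 kcal/mol; this step is one of the 223 steps counted.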